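`[Pd+:2](<-[OH:5][B-:4]1(OCCO1)[c:3]1ccc(cc1)F)(<-[P:6](C)(C)c1ccccc1)[c:1]1c(C)c(NC(=O)[C@H]2CC[C@@H](CC2)C)c(n(Cc2ccc(cc2)F)c1)=O`

Both sides of the step keep the substituted pyridone on Pd2 through C1, with its ring methyl group, its amide to the methylcyclohexane ring and its fluorobenzyl group on nitrogen, and both keep the hydroxy oxygen O5 on Pd2 and on B4: `[Pd+:2](<-[OH:5][B-:4]1(OCCO1)[c:3]1ccc(cc1)F)(<-[P:6](C)(C)c1ccccc1)[c:1]1c(C)c(NC(=O)[C@H]2CC[C@@H](CC2)C)c(n(Cc2ccc(cc2)F)c1)=O>>[Pd:2]([c:1]1cn(c(c(NC(=O)[C@H]2CC[C@H](C)CC2)c1C)=O)Cc1ccc(F)cc1)(<-[OH:5][B:4]1OCCO1)(<-[P:6](C)(C)c1ccccc1)[c:3]1ccc(F)cc1`. The step is an aryl transfer from boron to palladium (a transmetalation). In the drawing of the first structure, B4 holds O5, C3 and the oxygens of a ring made with an ethane bridge, and it carries a negative charge, while Pd2 carries a positive charge. In the second structure both charges are gone, B4 keeps O5 and the ring oxygens, and the fluorophenyl ring sits on Pd2. The source of geometries and energies is a neural network potential named OrbMol v2. Pd2 carries dimethylphenylphosphine through P6. The fluorophenyl ring is the group on the move. C3 leaves B4 for Pd2.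

Does the moving ring touch the metal before the transfer begins? The drawing leaves it out, but C3 bridges B4 and Pd2 from the start. Which atoms stand across from each other on Pd2 while the transfer is under way? Around Pd2, C3 faces P6 and O5 faces C1 in the transition structure.

The distances around the moving carbon tell the shape of the path. At the start Pd2-C3 is 2.31 Å, at the saddle point 2.15 Å, at the end 2.05 Å. C3-B4 is 1.65 Å at the start and 2.01 Å at the saddle. The oxygen bridge takes part as well. At the saddle point B4-O5 comes to 1.46 Å; it is 1.56 Å at the start and 1.39 Å at the end. Pd2-O5 runs from 2.11 Å at the start to 2.16 Å at the saddle. The angle C3-Pd2-O5 runs from 70° through 80° at the transition state to 90°. The potential approximates ωB97M-V with def2-TZVPD.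

The energies complete the answer. The zero is the first minimum, with gas-phase electronic energy. The transfer takes a climb of 11.0 kcal/mol to the saddle point. One starting conformer underlies the barrier. The profile gives 12.3 kcal/mol for the reverse step, and the end lies 1.3 kcal/mol below the start. The earlier and later steps of the cycle were not computed.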